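Student: How much does the barrier of this step depend on the level of theory?

Tutor: Two bonds have to be made in `N#CC[N:6]=[N+:2]=[N-:7].CC(=O)OC[C:3]#[C:8]C>>CC(=O)OC[c:3]1[n:6](CC#N)[n:2][n:7][c:8]1C`: N6-C3 and N7-C8. No bond is drawn as broken. N2 stays joined to N7, and C3 stays joined to C8, whose triple bond in `C[C:8]#[C:3]COC(C)=O` becomes a bond of the new ring. In `N#CC[N:6]=[N+:2]=[N-:7]`, N6 is the azide nitrogen that carries the methylene group with the cyano group, N7 is the terminal nitrogen, and N2 stands between them. C3 bears the methylene group joined to the ester oxygen, and C8 bears the methyl group. Five atoms, N6, N2, N7, C8 and C3, make up the ring of the product `CC(=O)OCc1c(C)nnn1CC#N`. As drawn, from left to right, this step is a 1,3-dipolar cycloaddition of an azide to an alkyne.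

The saddle point and the minima on both sides were optimised at B3LYP-D3(BJ)/def2-SVP. Every other level in this answer is a single-point energy on those same structures. How far does each change of level shift the barrier, and in which direction? And how high is the barrier at each level? For everything below, energies are given in electronic energy at B3LYP-D3(BJ)/def2-SVP in the gas phase and a barrier is counted from the separated molecules, unless something else is named.

Take the shifts before the barriers. The level of the optimisation contains a dispersion term, and that is the place to begin. At B3LYP-D3(BJ)/def2-SVP, in electronic energy, the D3(BJ) dispersion term lowers the barrier, counted from the separated molecules, by 8.5 kcal/mol. The next level keeps the basis set and changes the functional. Set against B3LYP-D3(BJ)/def2-SVP, PBE0-D3(BJ)/def2-SVP//B3LYP-D3(BJ)/def2-SVP moves the barrier, counted from the separated molecules, by 0.6 kcal/mol: the two values count as about the same; both barriers are in electronic energy in the gas phase. The last level changes functional and basis set at once. Set against B3LYP-D3(BJ)/def2-SVP, ωB97X-D/def2-TZVP//B3LYP-D3(BJ)/def2-SVP raises the barrier, counted from the separated molecules, by 10.1 kcal/mol; both barriers are in electronic energy in the gas phase.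

Those were differences. Now come the barriers themselves, in the same order of levels. The starting value for this step is an 8.4 kcal/mol barrier above the separated molecules, in electronic energy at B3LYP-D3(BJ)/def2-SVP in the gas phase. With the dispersion term removed, the saddle point carries a 16.9 kcal/mol barrier above the separated molecules, in electronic energy at B3LYP/def2-SVP//B3LYP-D3(BJ)/def2-SVP in the gas phase. The next single point assigns it a 9.0 kcal/mol barrier above the separated molecules, in electronic energy at PBE0-D3(BJ)/def2-SVP//B3LYP-D3(BJ)/def2-SVP in the gas phase. The last single point puts the step at an 18.5 kcal/mol barrier above the separated molecules, in electronic energy at ωB97X-D/def2-TZVP//B3LYP-D3(BJ)/def2-SVP in the gas phase.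

The same levels also price the whole step, from the separate reactants to the separate product. The starting value here is a -78.4 kcal/mol reaction energy between the separate, relaxed molecules of the two sides, in electronic energy at B3LYP-D3(BJ)/def2-SVP in the gas phase. With the dispersion term removed, the step has a -69.9 kcal/mol reaction energy between the separate, relaxed molecules of the two sides, in electronic energy at B3LYP/def2-SVP//B3LYP-D3(BJ)/def2-SVP in the gas phase. The next single point assigns it a -87.2 kcal/mol reaction energy between the separate, relaxed molecules of the two sides, in electronic energy at PBE0-D3(BJ)/def2-SVP//B3LYP-D3(BJ)/def2-SVP in the gas phase. The last single point puts it at a -75.9 kcal/mol reaction energy between the separate, relaxed molecules of the two sides, in electronic energy at ωB97X-D/def2-TZVP//B3LYP-D3(BJ)/def2-SVP in the gas phase.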